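Which bonds change in `CC(C)[N+:3](=[CH2:5])[CH-:10][C:1](C)=[C:9](C)[CH3:4]>>CC(C)[N:3]([CH3:5])/[CH:10]=[C:1](/C)[C:9](C)=[CH2:4]`, and what does the calculation give for its barrier?

The bond to make is H4-C5 and the bond to break is H4-C4: the one hydrogen H4 passes from C4 to C5. The step drawn here, read from left to right, is a [1,6] shift of hydrogen from a methyl group, cis to the dipole on the far carbon of the vinyl group, to the methylene end of a vinyl azomethine ylide, giving an N-methyl-1-aminodiene.

In the reactant, N3 carries the formal positive charge and C10 the formal negative charge, and these two atoms are bonded to each other. N3 also bears an isopropyl group and is double-bonded to C5, a methylene carbon. C10 bears one hydrogen and is joined to C1. C1 bears a methyl group and is double-bonded to C9. C9 bears two methyl groups, and the carbon of one of them is C4, which holds H4. The chain from C4 runs through C9, C1, C10 and N3 to C5.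

In the product, the formal charges are gone and C5 is a methyl carbon on N3, with N3-C5 dropping to a single bond. C1-C10 rises to a double bond, C9-C1 drops to a single bond, and C4-C9 rises to a double bond, with C4 now a methylene end.

On geometries from B3LYP-D3(BJ)/def2-SVP throughout: electronic energies in the gas phase, with barriers from the reactant at its lowest located minimum. 3.4 kcal/mol at B3LYP-D3(BJ)/def2-SVP, 5.5 kcal/mol at B3LYP-D3(BJ)/def2-TZVP: this step's barrier moves by +2.1 kcal/mol between the two. The moves of 127 steps computed alike in its class have the median +2.2 kcal/mol; eight of ten are found in the span from +1.8 kcal/mol to +2.5 kcal/mol: this step lies inside that span. Take what B3LYP-D3(BJ)/def2-SVP gives for the barrier of a next step computed alike, add the class's median, and the result estimates the B3LYP-D3(BJ)/def2-TZVP barrier within an allowance of 0.4 kcal/mol: it held in eight of ten or more of these steps. The bare distance between this step's two barriers is 2.1 kcal/mol; after the median is added the sum, 5.6 kcal/mol, stands 0.1 kcal/mol away, within the allowance. This step belongs to the 127 steps counted.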